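A: Here is the step as drawn: `CC[N@@H+:8]([C@@H]1CCN(c2ccccc2)C1)[C@@:7](Oc1ccccc1)(OC(C)(C)C)[O-:3].c1[c:4]([nH:10]ccc1)=[O:2]>>O([C@@:7]([N:8]([C@H]1CN(c2ccccc2)CC1)CC)([OH:3])OC(C)(C)C)c1ccccc1.[OH:2][c:4]1[n:10]cccc1`. C7 carries four groups: O3 with its negative charge, a phenoxy group, a tert-butoxy group and N8. N8 is positively charged and bears H8, an ethyl group and a carbon of a pyrrolidine ring whose ring nitrogen carries a phenyl group.

B: And the other molecule?

A: The pyridone is a six-membered ring. N10 bears H10, and its neighbour C4 bears O2 as a carbonyl oxygen.

B: Which bonds have to change?

A: Two bonds form, O3-H10 and H8-O2, and two break, N8-H8 and N10-H10. In the products the former H10 is bonded to O3, the former H8 is bonded to O2, and N8 and N10 carry no hydrogen. The step is a proton relay via 2-pyridone that turns a zwitterionic tetrahedral adduct into the neutral form.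

B: What are the lengths of these bonds on either side of the step?

A: For the bonds that break, the computation yields an N8-H8 length of 1.04 Å at the path's start and N10-H10 at 1.04 Å at the path's reactant end. For the bonds that form, it has O3-H10 measuring 1.00 Å at the product end of the path and H8-O2 at 1.00 Å at the product end.

B: At the saddle point, how far is H10 from N10 and O3? And how far is H8 from N8 and O2?

A: H10 shows N10-H10 of length 1.51 Å in the transition state and O3-H10 at 1.06 Å at the transition state. H8 shows an N8-H8 distance of 1.18 Å at the saddle point and H8-O2 at 1.34 Å at the saddle.

B: Now the bonding. For these next numbers, the bond orders are of Wiberg's kind, computed with GFN2-xTB. What are the values around each of the two hydrogens?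

A: Around H10 the saddle point has an N10-H10 bond order of 0.21 at the saddle point and an O3-H10 bond order of 0.65. Around H8 it has an N8-H8 bond order of 0.56 and an H8-O2 bond order of 0.31.

B: What about C7-O3 and O2-C4, the carbon-oxygen bonds at the two oxygens that gain a hydrogen?

A: Those two come out with a C7-O3 bond order of 1.08 and an O2-C4 bond order of 1.32.

B: How high is the barrier?

A: For the energies, counting starts at the minimum on the reactant side, with gas-phase electronic energy, except where stated; in that minimum the molecules form a single complex. The source of both energies and geometries is a neural network potential named OrbMol v2. The step has a 7.5 kcal/mol barrier. A single starting conformer lies behind the barrier.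

B: And the energy of the step as a whole?

A: For that, the computation returns a 1.9 kcal/mol reaction energy from the first minimum to the last, the products lying together as one complex. The potential imitates ωB97M-V with def2-TZVPD. To agree with DFT on similar steps, the energy of the saddle point was lowered by three tenths of a kcal/mol.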